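`[cH:7]1ccc[c:5]([c:3]1-[n:6]1[c:4]2c(CCS(=O)(=O)[O:2]2)c([n:1]1)CCl)F`

The ring oxygen O2 sits on C4 and a chloromethyl group sits on the carbon bonded to N1 in `[cH:7]1ccc[c:5]([c:3]1-[n:6]1[c:4]2c(CCS(=O)(=O)[O:2]2)c([n:1]1)CCl)F` (compound P), where a phenyl ring hangs from N6 of a pyrazole fused to a ring that holds a sulfonyl group. Around N6-C3 of compound P, C4 belongs to a fused ring, N1 is bare, C5 bears a fluorine and C7 bears a hydrogen. The source of both geometries and energies is OrbMol v2, a neural network potential. In `[c:13]12[cH:14]cc(n(c2cc(C2CCN(CC2)C(C)(C)C)[n:12][c:9]1-[c:15]1[cH:11]cc(c[c:16]1F)F)-c1c(cccc1Cl)Cl)=O` (compound Q), a phenyl ring with a further fluorine opposite C15 hangs from C9 of a pyridine ring; that ring is fused to a pyridone whose nitrogen carries a dichlorophenyl ring, and it also carries a piperidine with a tert-butyl group on its nitrogen. Of the four atoms beside the axis of compound Q, C13 belongs to a fused ring, N12 is bare, C16 bears a fluorine and C11 bears a hydrogen. The step, each time, is a biaryl-type turn through the plane. In `COc1c[c:17]([c:20](-[n:18]2[c:19]3c(cnc[cH:23]3)n(Cc3cc4cc(Cl)ccc4n3CCCC#N)[c:22]2=O)[cH:24]c1)F` (compound R), a phenyl ring with a methoxy group opposite C20 hangs from N18 of an imidazolone fused to a pyridine ring; the other nitrogen of the imidazolone carries a methylene bridge to a chloroindole, whose own nitrogen carries a cyanopropyl chain. Around N18-C20 of compound R, C17 bears a fluorine, C24 bears a hydrogen, C19 belongs to a fused ring and C22 bears a carbonyl oxygen. How do the barriers of these three molecules rank?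

Compound P turns its fluorophenyl ring against the pyrazole. At the top of the barrier C4 of compound P faces C7 and N1 faces C5. The twist about N6-C3 of compound P goes from about 60° in the starting form to 1° at the top of the barrier and to about 55° in the final form. At the top of the barrier, where C4 of compound P meets C7, O2···H7 is down to 2.12 Å. Compound Q turns its difluorophenyl ring against the fused pyridine, with the piperidine and the dichlorophenyl ring carried along as passengers. In the flat form of compound Q C13 lines up with C11, and N12 with C16. The angle between the two ring planes of compound Q moves from about 60° through 11° at the top of the barrier to about 65°. On the edge where C13 of compound Q faces C11, the closest contact at the top of the barrier is H14···H11 at 1.65 Å. Compound R turns its fluoromethoxyphenyl ring against the imidazolone, with the indole arm as a passenger. Going through the plane brings C19 of compound R past C24 and C22 past C17. The twist of one ring against the other of compound R goes from about 70° in the starting form to 4° at the top of the barrier and to about 75° in the final form. Where C19 of compound R passes C24, H23···H24 closes to 1.72 Å at the top of the barrier.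

The scale is gas-phase electronic energy, from the first minimum. The first path presents a climb of 5.2 kcal/mol to the saddle point for compound P. A single starting conformer stands behind each barrier. The end of compound P lies at 0.7 kcal/mol against the start, which counts as level. The second path requires a 14.1 kcal/mol barrier for compound Q. End minus start of compound Q comes to 0.1 kcal/mol, and the two count as level. The third path ends this series with a climb of 19.1 kcal/mol to the saddle point for compound R. Counted from the start, the final form of compound R is 1.0 kcal/mol higher. Ranked by rising barrier: compound P, compound Q, compound R. The chloromethyl group of the first case, the piperidine of the second and the indole arm of the third all lie away from the turning bond. The molecules differ in more than the groups beside the axis. One description of the energy served all three cases. The potential was trained to match ωB97M-V with def2-TZVPD. Each path joins a starting form and a final form that share one drawing. Each molecule has one computed transition state here, and others may exist.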